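Let me read the drawing. The step is `O=[c:6]1[o:4][c:8](-c2cc(F)cc(F)c2)[n:7][s:2]1>>O=[C:6]=[O:4].Fc1cc(F)cc([C:8]#[N+:7][S-:2])c1`. The ring on the left has five members. C6 bears the carbonyl oxygen. Its ring neighbours are O4 and S2. C8 bears the difluorophenyl group. Its ring neighbours are O4 and N7. S2 and N7 are joined to each other. That fixes the ring for me. On the right, C6 keeps O4 and the carbonyl oxygen, and C6-O4 is now a double bond. C8, N7 and S2 stay joined in a chain, with the aryl group still on C8. C8-N7 is drawn there as a triple bond. N7 carries a formal plus charge and S2 a formal minus charge. Two bonds break: C8-O4 and S2-C6.

The step drawn here, read from left to right, is a loss of carbon dioxide from a 1,3,4-oxathiazol-2-one to a nitrile sulfide.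

Before any number, I set down the expectations. The forecaster reasoned that S2-C6 was the weaker of the two breaking bonds. The forecaster expected S2-C6 to stretch ahead of C8-O4. It argued that C8-O4 would let go only as C8-N7 approached a triple bond. The forecaster thought the energy of the ring would come free only once carbon dioxide was nearly formed. The transition state should therefore sit near the middle of the path. The forecaster expected a single saddle with no intermediate shelf. The forecaster inferred its barrier from the heating that this ring should need.

Now I turn to the calculation. I fix the terms here: barriers are counted from the minimum at the reactant end of the path; unless something else is named they are given in electronic energy, in the gas phase, at B3LYP-D3(BJ)/def2-SVP. By bond order is meant the Wiberg bond order in the IAO basis, by charge the IAO charge.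

I look at C8-O4 and S2-C6. 2% into the stretch of the path in which the bonds change, the electronic energy at B3LYP-D3(BJ)/def2-SVP in the gas phase stands at 6.4 kcal/mol above the minimum at the reactant end of the path; C8-O4 is 1.45 Å long (bond order 0.97), S2-C6 is 1.86 Å long (0.97).

Where does the transition state lie? The transition state lies at 50% of the stretch of the path in which the bonds change. Counted by bond order, the blind forecast that the transition state would be central does not hold: the two breaking bonds have made 63% of their change in bond order at the transition state, on average: by that measure (under 40% early, over 60% late) it is late; where it lies on the way, in per cent of the stretch, is another measure.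

How high is it? The calculation gives a 43.3 kcal/mol barrier in electronic energy above the minimum at the reactant end of the path at ωB97M-V/def2-TZVP//B3LYP-D3(BJ)/def2-SVP in the gas phase. I set beside it a 35.1 kcal/mol barrier in electronic energy above the minimum at the reactant end of the path at B3LYP-D3(BJ)/def2-SVP in the gas phase. The blind forecast of 34.0 kcal/mol for the barrier in electronic energy above the minimum at the reactant end of the path at B3LYP-D3(BJ)/def2-SVP in the gas phase came out 1.1 kcal/mol too low, which counts as a hit.

Do the two breaking bonds change together or one after the other? The blind forecast that S2-C6 would change before C8-O4 along the path has the numbers leaning against it: late on the path they put C8-O4 ahead, though not by enough on every measure for a firm call.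

On the shape of the profile, the forecast that the path would run in one stage holds: the path runs in one stage.

Once more I look at C8-O4 and S2-C6. 76% into the stretch of the path in which the bonds change, the electronic energy at B3LYP-D3(BJ)/def2-SVP in the gas phase stands at 28.8 kcal/mol above the minimum at the reactant end of the path; C8-O4 is 2.28 Å long (bond order 0.07), S2-C6 is 2.49 Å long (0.23).

At 76% of that stretch the path is not yet at its end: the energy there lies 19.8 kcal/mol above the minimum at the product end of the path. The whole step carries a 9.0 kcal/mol reaction energy in electronic energy between the minima at the two ends of the path at B3LYP-D3(BJ)/def2-SVP in the gas phase. B3LYP-D3(BJ)/def2-SVP puts this step's reaction energy too low: on the same geometries ωB97M-V/def2-TZVP gives +18.4 kcal/mol.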